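The question asks which bonds change in `C[C:8]1=[CH:2][C:6](=O)[C@@:9]1(C)Cl>>C/[C:8]([CH:2]=[C:6]=O)=[C:9](\C)Cl` and how high the barrier of this step is.

C9 carries a chlorine atom and a methyl group, and its two ring neighbours are C8 and the carbonyl carbon C6. C8 carries the second methyl group and is joined by a double bond to C2, which bears one hydrogen. C2 is also bonded to C6, so the carbonyl group stands next to both C2 and C9. The reactant is therefore a ring of four carbon atoms that holds one carbon-carbon double bond and one carbonyl group, and C9 is its one carbon with four single bonds.

The product `C/[C:9](Cl)=[C:8](\C)[CH:2]=[C:6]=O` has no ring. Reading the two structures atom by atom, C6-C9 breaks, and this is the one bond that is lost. C6 ends up bonded to C2 and the oxygen alone, with a double bond to each, so C6-C2 rises to a double bond and a ketene unit appears. C8-C9 rises to a double bond, and C2-C8 drops to a single bond. No bond forms between atoms that were apart: what remains is a chain running from C9 through C8 and C2 to C6. The chlorine and both methyl groups stay on the carbons that carried them. In the product as drawn, the two methyl groups stand on one side of the C8-C9 double bond, and the chlorine shares its side with C2. This is one step, with one saddle point between the two structures.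

Energies are electronic, at B3LYP-D3(BJ)/def2-SVP; the barrier is counted from the minimum at the reactant end of the path; each number in a solvent rests on single points at the gas-phase geometries and is set against the gas phase; 0.5 kcal/mol or less counts as about the same. For this opening of the ring, the calculation finds a barrier of 34.3 kcal/mol in the gas phase. In the conductor-like model acetonitrile raises the barrier by 1.5 kcal/mol and toluene raises it by 0.8 kcal/mol. C6-C9 is the one bond of this step that breaks. In SMD acetonitrile raises the barrier by 1.7 kcal/mol and toluene raises it by 1.0 kcal/mol. Which of the two continuum models is used, the conductor-like one or SMD, moves the barrier by no more than 0.5 kcal/mol for either solvent. The chlorine stands on C9, one of the two carbons of the bond that breaks. By charge is meant the IAO charge. The labelled atoms are C8, C2, C6 and C9, the carbons of the ring as drawn in the reactant; at them C6-C9 breaks, C6-C2 rises to a double bond, C8-C9 rises to a double bond and C2-C8 drops to a single bond. At the transition state the labelled atoms bear 0.18 e more charge, signs aside, than at the reactant end of the path. In every 100 steps computed alike whose labelled atoms bear over 0.10 e more charge, signs aside, at the transition state, acetonitrile in the conductor-like model lowers the barrier in 64, raises it in 16 and leaves it about the same in 20: this step belongs to the 16 with the higher barrier; in SMD acetonitrile raises this step's barrier.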